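Notes to self on a two-step chain of computed steps, written so that I can redo the reasoning from the drawings alone.

The starting side has two molecules, `CC1NC1(O)O` and `C=CC`. Nothing links them as drawn. The one with the heteroatoms is a three-membered ring with one nitrogen in it. With labels it reads `CC1[NH:2][C:4]1(O)[OH:8]`. The ring members are N2, C4 and a carbon that carries a methyl group. N2 has one hydrogen. C4 has two hydroxyl groups on it, and the labelled one is O8 with H8. The partner is propene, `C[CH:9]=[CH2:6]`. Its C9 carries a methyl group and H9 and is double-bonded to the methylene carbon C6.

Which of several like atoms carries a label into the next step is our convention, no finding; otherwise an atom keeps its label throughout. From the first structure to the last, by the labels: C6-H8, C9-N2, C9-C4 and O8-H9 are there at the end and were not at the start; O8-H8, N2-C4 and C9-H9 were there at the start and are not at the end.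

Which of these changes belongs to which step? What molecule sits between the two steps? How high is each barrier, and how far has each bond come at its saddle point?

In step 1 C6-H8 and C9-N2 form and O8-H8 and N2-C4 break. Reading that off the drawings: H8 sits on O8 in the reactant and on C6 in the product, and N2 trades its ring bond to C4 for a bond to C9. Two bonds form and two bonds break. Beside these, C4-O8 rises to a double bond and C9-C6 drops to a single bond. The product is one molecule, `CC(C)NC(C)C(=O)O`, with labels `CC([NH:2][CH:9](C)[CH3:6])[C:4](O)=[O:8]`. The small ring is gone and the molecule is acyclic. N2 keeps its one hydrogen and now links the methyl-bearing carbon to C9. C9 holds H9 and two methyl groups, one of them C6 with the former H8 on it, which is an isopropyl group on nitrogen. C4, its remaining hydroxyl group and the carbonyl oxygen O8 are a carboxylic acid group. At the saddle point the reacting atoms H8, O8, C4, N2, C9 and C6 form a ring of six atoms.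

What is given here are electronic energies, without zero-point or thermal corrections, at B3LYP-D3/TZVP in the gas phase, and a barrier counts from the side before its step, each molecule optimised on its own. The RGD1 data set reports no path followed from any of these saddle points at a DFT level: it tied each to its reaction by a trained classifier; the energies, at B3LYP-D3/TZVP, are the set's; the bond orders and charges, at B3LYP-D3(BJ)/def2-SVP on its geometries, are ours. The calculation finds a barrier of 28.4 kcal/mol for step 1. Its companion number is a reaction energy of -56.9 kcal/mol for step 1.

How far has each of the four bonds come in that one picture? A convention for what comes next: charges are IAO charges and bond orders are Wiberg bond orders in the IAO basis, at B3LYP-D3(BJ)/def2-SVP on the data set's geometries. The two forming bonds show a C6-H8 bond order of 0.43 at the saddle point of step 1 and a C9-N2 bond order of 0.44. The two breaking bonds show an O8-H8 bond order of 0.43 and an N2-C4 bond order of 0.79. The two bonds that only change order stand at a C4-O8 bond order of 1.17 and a C9-C6 bond order of 1.33. The matching distances come out as 1.38 Å for C6-H8 and 1.99 Å for C9-N2 and 1.23 Å for O8-H8 and 1.54 Å for N2-C4.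

Now the second step, which has `C[CH:9]([CH3:6])[NH:2]C(C)[C:4](=[O:8])O` alone as its reactant. What in it can bond to what? C9 has H9 on it, and C4 has the double bond to O8. In step 2 C9-C4 and O8-H9 form and C9-H9 breaks. Two bonds form and one bond breaks. Beside these, C4-O8 drops to a single bond. N2 takes no part in the bond changes of this step; it sits next to C9. At the saddle point the reacting atoms C9, H9, O8 and C4 form a ring of four atoms. The product is `CC1NC(C)(C)C1(O)O`, with labels `CC1[NH:2][C:9](C)([CH3:6])[C:4]1(O)[OH:8]`. It is a four-membered ring with one nitrogen in it. Its members are N2, C9, C4 and the methyl-bearing carbon. C9 carries two methyl groups and no hydrogen. C4 carries two hydroxyl groups, one of them O8 with the former H9 on it. The carboxylic acid group is gone.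

Here the computed climb is a barrier of 92.6 kcal/mol for step 2. The step comes with a reaction energy of 28.1 kcal/mol for step 2, and the way back has a reverse barrier of 64.5 kcal/mol for step 2. Where do the three bonds stand at this saddle point? The forming pair has a C9-C4 bond order of 0.37 at the saddle point of step 2 and an O8-H9 bond order of 0.36. The breaking bond has a C9-H9 bond order of 0.24, and the carbonyl bond has a C4-O8 bond order of 1.15. The matching distances come out as 2.06 Å for C9-C4 and 1.23 Å for O8-H9 and 1.52 Å for C9-H9.

The numbers do not say that a molecule would take this road: the data set holds each step as an entry of its own, and the joining is ours: one entry's product is the next entry's reactant, and its energies in the two entries agree within 0.05 kcal/mol.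

First group: where the sides lie and what the middle molecule faces in either direction. The profile has the product of step 1 lying 56.9 kcal/mol below the starting molecules. From the product of step 1 the way back is lower than the way on: 85.3 kcal/mol back over step 1's saddle point, 92.6 kcal/mol on over step 2's. The end of this chain lies 28.8 kcal/mol below the starting molecules.

Second group: the tops of the profile and how the number for the second one is put together. The largest barrier, 92.6 kcal/mol, is step 2's, and no rise to a later saddle point is larger: judged by electronic energy, step 2 is the slowest step of this chain. The saddle point of step 2, 35.7 kcal/mol above the starting molecules, is the highest point of this chain. For the bookkeeping: step 2's barrier, 92.6 kcal/mol, is counted from the product of step 1, which lies 56.9 kcal/mol below the starting molecules: so the saddle point of step 2 lies 35.7 kcal/mol above the starting molecules.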